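Student: Take the trifluoromethyl group of this imine and swap one fluorine for hydrogen: what happens to the barrier and the transition state of the ring closure?

Tutor: Let us begin with the drawing. The difluoromethyl member runs as `C[C:5]#[N+:3][CH2-:7].C/[N:1]=[CH:4]/CC(F)F>>C[C:5]1=[N:3][CH2:7][N:1](C)[C@@H:4]1CC(F)F`. In the trifluoromethyl member, the partner `[CH2-:7][N+:3]#[C:5]C` stays and the imine `C/[N:1]=[CH:4]/CC(F)F` is replaced by `C/[N:1]=[CH:4]/CC(F)(F)F`. Two bonds form, C5-C4 and C7-N1, while C4-N1 drops to a single bond and C5-N3 drops from a triple to a double bond. The product holds a five-membered ring. C5 and N1 each carry a methyl group in both members. C4 carries a methylene group, and the fluorinated carbon is attached to that methylene. That carbon is bonded to no reacting atom. The two members differ there in a single atom: a fluorine in the trifluoromethyl member, a hydrogen in the difluoromethyl member.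

What does that one atom do to the barrier? Does the new bond at C4, the reacting atom nearest the group, look different at the transition state? What about the new bond at N1?

Energies come in here: energies are given in electronic energy at ωB97M-V/def2-TZVP//B3LYP-D3(BJ)/def2-SVP in the gas phase, unless something else is named, and a barrier is counted from the separated molecules. Between the two imines, the calculation finds that going from the trifluoromethyl member to the difluoromethyl member lowers the barrier in electronic energy above the separated molecules at ωB97M-V/def2-TZVP//B3LYP-D3(BJ)/def2-SVP in the gas phase by 1.5 kcal/mol, from 5.2 kcal/mol to 3.7 kcal/mol.

Now the two transition states. Take the new bond at C4, the carbon that carries the chain. In the optimised structures, C5-C4 at the transition state of the trifluoromethyl member, 2.31 Å, is longer than that bond at the transition state of the difluoromethyl member, 2.23 Å. Then turn to N1, at the other end of the imine double bond, and its new bond to C7. Here C7-N1 at the transition state of the trifluoromethyl member, 2.38 Å, is shorter than that bond at the transition state of the difluoromethyl member, 2.45 Å.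

A word on bond orders: bond orders are Wiberg bond orders in the IAO basis, at B3LYP-D3(BJ)/def2-SVP. How far along is each member, and how do the two new bonds share the change? In the calculation, the transition state is early in both members, and the two members are about the same in the share of its change in bond order that C5-C4 has made and the share of its change in bond order that C7-N1 has made, all at the transition state.

Where does the step end? Counted to the products, the reaction energy in electronic energy between the separate, relaxed molecules of the two sides at ωB97M-V/def2-TZVP//B3LYP-D3(BJ)/def2-SVP in the gas phase for the trifluoromethyl member, -67.8 kcal/mol, is higher than that for the difluoromethyl member, -69.2 kcal/mol. The method behind the geometries gives barriers of its own, and the barrier in electronic energy above the separated molecules at B3LYP-D3(BJ)/def2-SVP in the gas phase for the trifluoromethyl member, 2.8 kcal/mol, is higher than that for the difluoromethyl member, 0.0 kcal/mol.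

Does the barrier go along with the C5-C4 distance in this pair?

In this pair the lower barrier in electronic energy above the separated molecules at ωB97M-V/def2-TZVP//B3LYP-D3(BJ)/def2-SVP in the gas phase goes with the shorter C5-C4 distance at the transition state.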